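`CO/[CH:4]=[CH:8]/[CH:3]=[CH2:7].O=C1C[C:2](=[CH2:9])C(=O)O1`

Look at the drawings with me, before any number comes up. You have four dienes, and all of them meet the same anhydride, `[CH2:9]=[C:2]1CC(=O)OC1=O`. What sits on its reacting atoms? C9 is a bare methylene end. C2 is a carbon of the five-membered ring, and it carries a carbonyl carbon of that ring and a ring methylene group.

Now the diene. C7 is again a methylene end, and C4 at the other end carries the group that varies. The methoxy member brings `C=C/C=C/OC`, the bromo member `C=C/C=C/Br`, the methyl member `C=C/C=C/C` and the methylthio member `C=C/C=C/SC`.

What has to happen? You can read it off the methoxy member: `CO/[CH:4]=[CH:8]/[CH:3]=[CH2:7].O=C1C[C:2](=[CH2:9])C(=O)O1>>CO[C@H:4]1[CH:8]=[CH:3][CH2:7][CH2:9][C@@:2]12CC(=O)OC2=O`. C7-C9 forms and C4-C2 forms, and the reacting atoms make a ring of six atoms. C3-C8 rises to a double bond. C7-C3 drops to a single bond, C8-C4 drops to a single bond and C9-C2 drops to a single bond. The same bonds change in all four members. In the product `CO[C@H:4]1[CH:8]=[CH:3][CH2:7][CH2:9][C@@:2]12CC(=O)OC2=O`, C2 belongs to the new ring and to the anhydride ring.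

Where does the difference sit? It sits on C4, one of the two atoms of the new bond C4-C2. The atom joined to C4 is oxygen in the methoxy member, bromine in the bromo member, carbon in the methyl member and sulfur in the methylthio member. You can group them as drawn. The methoxy and methylthio members attach through a two-bonded atom that bears a methyl group, the bromo member through a single halogen atom, and the methyl member through a carbon with three hydrogens.

What would you forecast from the drawings alone? The forecaster reasoned that the anhydride would be electron-poor and that the diene would supply the electrons. The forecaster assumed that the electronic character of the group on C4 would decide the order. Whatever raised the diene's filled frontier orbital should lower the barrier. The forecaster thought that sulfur would be the strongest donor because its lone pair would lie high. The methylthio member should then have the lowest barrier. The methoxy member should come next because oxygen would be a good donor. The methyl member should stand third, with its group expected to be only a weak donor. The forecaster judged that bromine would withdraw electrons and that its donation would be weak, and it expected the bromo member to have the highest barrier.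

For everything that comes now, energies are given in electronic energy at ωB97M-V/def2-TZVP//B3LYP-D3(BJ)/def2-SVP in the gas phase, unless something else is named, and a barrier is counted from the separated molecules. How high are the four climbs in the calculation? The blind forecast that the barriers would rise in the order the methylthio member, the methoxy member, the methyl member and the bromo member holds as far as the calculation tells them apart: in rising order of the barrier in electronic energy above the separated molecules at ωB97M-V/def2-TZVP//B3LYP-D3(BJ)/def2-SVP in the gas phase: the methylthio member, 10.6 kcal/mol; the methoxy member, 12.0 kcal/mol; the methyl member, 14.9 kcal/mol, and the bromo member, 15.8 kcal/mol, about the same. Across the four members you get a range of 5.2 kcal/mol between the lowest and the highest value of the barrier in electronic energy above the separated molecules at ωB97M-V/def2-TZVP//B3LYP-D3(BJ)/def2-SVP in the gas phase in the series.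

Now the reaction energies. In the calculation, in rising order of the reaction energy in electronic energy between the separate, relaxed molecules of the two sides at ωB97M-V/def2-TZVP//B3LYP-D3(BJ)/def2-SVP in the gas phase: the bromo member, -48.8 kcal/mol; the methylthio member, -47.2 kcal/mol, and the methyl member, -46.6 kcal/mol, about the same; the methoxy member, -44.8 kcal/mol. Does the reaction energy go along with the barrier here?

Among the four members, in three of the four pairs that differ in both, the lower barrier in electronic energy above the separated molecules at ωB97M-V/def2-TZVP//B3LYP-D3(BJ)/def2-SVP in the gas phase goes with the higher reaction energy between the separate, relaxed molecules of the two sides, in the other one with the lower; in one further pair the barrier differs though the reaction energy does not.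

Turn now to the transition state itself. By bond order is meant the Wiberg bond order in the IAO basis, by charge the IAO charge, at B3LYP-D3(BJ)/def2-SVP. The transition state is early in all four members. Take the charge on C4, the atom that bears the group. In the optimised structures, in rising order of the charge on C4 at the transition state: the methylthio member, -0.23 e; the bromo member, -0.19 e; the methyl member, -0.08 e; the methoxy member, 0.11 e. Does that charge go along with the barrier?

Among the four members, in three of the five pairs that differ in both, the lower barrier in electronic energy above the separated molecules at ωB97M-V/def2-TZVP//B3LYP-D3(BJ)/def2-SVP in the gas phase goes with the more negative charge on C4 at the transition state, in the other two with the more positive: the two do not go one way together.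

Now the two new bonds, starting at the methylene ends. There the optimised structures have C7-C9 at 2.03 Å at the transition state of the methoxy member and C7-C9 at 2.04 Å at the transition state of the bromo member. The remaining two members have C7-C9 at 2.02 Å at the transition state of the methyl member and C7-C9 at 2.01 Å at the transition state of the methylthio member. Which bond has come further in each member? At the transition state of the methoxy member, C4-C2 is less advanced than C7-C9, and at the transition state of the methyl member, C4-C2 is less advanced than C7-C9. C7-C9 is further along than C4-C2 at the transition state of the methylthio member, and at the transition state of the bromo member, C7-C9 is further along than C4-C2.

What about the other new bond, the one that closes on the carbon with the group? In the computed geometries, in rising order of the length of C4-C2 at the transition state: the bromo member, 2.59 Å; the methyl member, 2.64 Å; the methoxy member, 2.74 Å; the methylthio member, 2.79 Å. Does the C4-C2 distance go along with the barrier?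

Among the four members, in every pair that differs in both, the lower barrier in electronic energy above the separated molecules at ωB97M-V/def2-TZVP//B3LYP-D3(BJ)/def2-SVP in the gas phase goes with the longer C4-C2 distance at the transition state.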